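You asked what this cobalt hydride does, and the answer begins with the groups next to the metal: `[CoH:3]<-1(<-[P:4](C)(C)C)(<-[CH:2](=[CH2:1]1)Cn1c(SCCOc2ccccc2)nc2ccccc21)(<-[C-]#[O+])<-[C-]#[O+]>>[Co:3](<-[C-]#[O+])(<-[P:4](C)(C)C)(<-[C-]#[O+])[C@H:2]([CH3:1])Cn1c2ccccc2nc1SCCOc1ccccc1`

An arrow marks a ligand atom that lends electrons to the metal, and neighbouring carbons with arrows are held side-on as one unit. At the start Co3 holds trimethylphosphine and two carbon monoxide ligands, and H3 and the alkene C1-C2 sit on the metal too. The alkene carbon C2 carries the benzimidazolylmethyl arm, which ends in a phenoxy group. What happens here is a hydride shift from cobalt to the end carbon of a bound alkene. C1-H3 forms, and Co3-H3 and Co3-C1 pass into an agostic contact. It is not drawn, but at the end H3 and C1 are still held by Co3, an agostic contact. The alkene starts turned across the bond from Co3 to H3 and must line up on the way. The energies and structures come from a neural network potential, OrbMol v2; OrbMol v2 was fitted to ωB97M-V/def2-TZVPD, and a small network taught at this level on like steps corrected energies and geometries alike. The complex was taken as a singlet at all three points.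

The forecaster saw the drawing, the kind of step, the method and a note on the starting form, but no number. The forecaster reasoned that the strongly donating phosphine loosened Co3-H3 and made the hydrogen mobile, while the carbon monoxide ligands held the alkene only moderately tightly. It judged that turning the alkene lost some back-bonding and added to the barrier. It also expected strain from leaving a secondary carbon and its bulky arm on cobalt beside the phosphine and carbonyls, and it settled on a barrier somewhat above that of an unsubstituted alkene, though still modest. For the product, it reasoned that the strong new carbon-hydrogen bond offset the lost alkene donation and that the new methyl group returned some density through an agostic contact, while it gave the pendant sulfur and nitrogen no major credit. The forecaster expected an almost thermoneutral step, slightly uphill. It pictured a tight cyclic saddle, with hydrogen transfer late in the rotation but early in bond change, C1-H3 still long and Co3-H3 stretched only slightly.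

One arrangement of the ligands was computed, and no other reactive group of the molecule was tried. Energies are gas-phase electronic energy, measured from the first minimum. The calculation found a saddle point 10.4 kcal/mol above the start. The path was followed from a single starting conformer. On the barrier the forecaster said 12.0 kcal/mol, which is 1.6 kcal/mol too high. The end lies 1.5 kcal/mol above the start, which leaves a barrier that comes to 8.9 kcal/mol for the way back. On end minus start the forecaster named 2.0 kcal/mol, which is 0.5 kcal/mol too high. Zero-point energy is missing from the electronic energies, and a hydrogen moves in this step.

Now follow the hydrogen. C1-H3 runs from 1.68 Å in the transition structure to 1.16 Å after the step; for C1-H3 in the transition state the guess stood at 1.75 Å, 0.07 Å too long. Co3-H3 reads 1.49 Å in the transition structure, against 1.46 Å before the step and 1.77 Å after the step; the guess for Co3-H3 at the transition state, 1.53 Å, came out 0.04 Å too long. Co3-C1 passes from 2.06 Å through 2.10 Å in the transition structure to 2.21 Å. Co3-C2 is 2.06 Å at the transition state and 1.95 Å after the step, and before the step C2-C1 is 1.40 Å, at the saddle point 1.40 Å, after the step 1.50 Å. At the transition state the angle C2-Co3-H3 comes to 90°, and the angle Co3-H3-C1 is 83° in the transition state. On Co3, P4 starts opposite H3, and at the end it stands beside H3. The calculation did not choose which carbon ends on cobalt; the drawing set it.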